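How high is the barrier of this step, and what exactly does that number mean?

Start with the drawing: `CCOC(=O)[CH2:8][C:9](C)(C)[Se@:5](C)=[O:1]>>CCOC(=O)[CH:8]=[C:9](C)C.C[Se:5][OH:1]`. C9 carries two methyl groups and Se5, and Se5 carries a methyl group and O1. Next door, C8 carries H8 and the ester group. H8-O1 forms, H8-C8 breaks and C9-Se5 breaks, while C8-C9 rises to a double bond and Se5-O1 drops to a single bond.

As drawn, from left to right, this step is a selenoxide syn elimination.

From the structures, one would expect all of this to happen in one event with no charged intermediate. The forecaster reasoned that H8 should be somewhat acidic because it sits alpha to the ester carbonyl. The forecaster expected the tertiary C9 to hold selenium by a weak bond. The forecaster concluded that these features should make the step easier. For the reaction energy, the forecaster reasoned that a strong oxygen-hydrogen bond and a carbon-carbon pi bond would outweigh a weak carbon-selenium bond and a carbon-hydrogen bond. It expected the step to run clearly downhill.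

Now we can put a number on the climb. The setting, unless another is named: electronic energy, ωB97M-V/def2-TZVP//B3LYP-D3(BJ)/def2-SVP, the gas phase, with a barrier measured from the reactant at its lowest located minimum. On that footing, the calculation finds a 20.1 kcal/mol barrier at ωB97M-V/def2-TZVP//B3LYP-D3(BJ)/def2-SVP in the gas phase, in electronic energy, above the reactant at its lowest located minimum.

The blind forecast of 19.0 kcal/mol for the barrier in electronic energy above the reactant at its lowest located minimum at ωB97M-V/def2-TZVP//B3LYP-D3(BJ)/def2-SVP in the gas phase came out 1.1 kcal/mol too low, which counts as a hit.

That same saddle point can be quoted in other kinds of energy. Zero-point energy comes first and brings a 16.8 kcal/mol barrier at ωB97M-V/def2-TZVP//B3LYP-D3(BJ)/def2-SVP in the gas phase, in electronic energy with zero-point energy, above the reactant at its lowest located minimum. Enthalpy comes next, with a 16.7 kcal/mol barrier at ωB97M-V/def2-TZVP//B3LYP-D3(BJ)/def2-SVP in the gas phase, in enthalpy, above the reactant at its lowest located minimum. The harmonic treatment of free energy brings a 16.0 kcal/mol barrier at ωB97M-V/def2-TZVP//B3LYP-D3(BJ)/def2-SVP in the gas phase, in free energy (harmonic, 1 atm), above the reactant at its lowest located minimum.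

The treatment of low modes after Grimme places each vibration's entropy between that of a harmonic oscillator and that of a free rotor, closer to the rotor the softer the vibration, while zero-point energy and enthalpy stay harmonic. With it, the step has a 16.4 kcal/mol barrier at ωB97M-V/def2-TZVP//B3LYP-D3(BJ)/def2-SVP in the gas phase, in free energy (low modes after Grimme, 1 atm), above the reactant at its lowest located minimum. The standard state remains to be changed, and the harmonic treatment then gives a 16.0 kcal/mol barrier at ωB97M-V/def2-TZVP//B3LYP-D3(BJ)/def2-SVP in the gas phase, in free energy (harmonic, 1 M), above the reactant at its lowest located minimum.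

Now keep the geometries and change the method: with the saddle point and the minima on both sides kept as optimised at B3LYP-D3(BJ)/def2-SVP, the barrier in electronic energy above the reactant at its lowest located minimum in the gas phase comes to 13.8 kcal/mol at B3LYP-D3(BJ)/def2-SVP, 15.9 kcal/mol at B3LYP-D3(BJ)/6-31G(d), 19.5 kcal/mol at M06-2X/6-31G(d), 15.5 kcal/mol at PBE0-D3(BJ)/def2-TZVP and 20.1 kcal/mol at ωB97M-V/def2-TZVP.

One more variation remains. At B3LYP-D3(BJ)/def2-SVP, in electronic energy, a conductor-like polarizable continuum model of acetonitrile in place of the gas phase moves the barrier, counted from the reactant at its lowest located minimum, by 0.9 kcal/mol: the two values count as about the same. At B3LYP-D3(BJ)/def2-SVP, in electronic energy, a conductor-like polarizable continuum model of toluene in place of the gas phase moves the barrier, counted from the reactant at its lowest located minimum, by 0.4 kcal/mol: the two values count as about the same.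

And where does the step lead? The path ends with a reaction energy of -8.6 kcal/mol at ωB97M-V/def2-TZVP//B3LYP-D3(BJ)/def2-SVP in the gas phase, in electronic energy, between the minima at the two ends of the path. The calculation also finds a reaction energy of -1.1 kcal/mol at ωB97M-V/def2-TZVP//B3LYP-D3(BJ)/def2-SVP in the gas phase, in electronic energy, between the separate, relaxed molecules of the two sides.

The blind forecast of -10.0 kcal/mol for the reaction energy in electronic energy between the separate, relaxed molecules of the two sides at ωB97M-V/def2-TZVP//B3LYP-D3(BJ)/def2-SVP in the gas phase came out 8.9 kcal/mol too low.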